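Right: one molecule, one ring to close. I start at the reactant end of the path, with the open chain. The step as drawn is `CCc1ccc(/[C:2]([N:6]=[N+:8]=[N-:4])=[N:3]\C)cc1>>CCc1ccc(-[c:2]2[n:6][n:8][n:4][n:3]2C)cc1`. As drawn, from left to right, this step is an azide-tetrazole ring closure.

What do I have on the left? C2 is the hub. It carries a benzene ring with an ethyl group at the para position. It is joined to N3 by a double bond, and N3 carries a methyl group. It is also joined by a single bond to N6, the start of the azide chain. That chain runs N6, N8, N4. N6 is bonded to C2 and N8. N8 is bonded to N6 and N4. N4 is the chain end, bonded to N8 alone. N8 bears the formal positive charge and N4 the formal negative charge. N3 and N4 have no bond between them on the left.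

Now the right side. I count the ring atoms: C2, N6, N8, N4, N3. That is a five-membered ring with one carbon and four nitrogens. The methyl group stays on N3, and the benzene ring stays on C2. Left and right hold the same atoms, so one molecule turns into its isomer.

I want the bonds in numbers, so I fix the terms now. Charges are IAO charges and bond orders are Wiberg bond orders in the IAO basis.

Which bonds must change? One bond forms: N3-N4 closes the ring. Nothing breaks. N3-C2 drops to a single bond, and so does N6-N8. C2-N6 gains double-bond character.

That leaves me with open questions. How high is the barrier? Where on the path does the transition state lie? In how many stages do the bonds change? How do the two ends of the path compare in energy?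

I need a scale for the energies. Unless something else is named, an energy here is an electronic energy at B3LYP-D3(BJ)/def2-SVP in the gas phase, and a barrier is counted from the minimum at the reactant end of the path.

The atoms to watch are N3 and N4, the pair of the new bond. At 25% of the stretch of the path in which the bonds change the electronic energy at B3LYP-D3(BJ)/def2-SVP in the gas phase is 12.8 kcal/mol above the minimum at the reactant end of the path, with N3-N4 at 2.27 Å (bond order 0.26).

Next I look for the top of the climb. The transition state comes at 32% of the stretch of the path in which the bonds change. The calculation puts that top at a 13.0 kcal/mol barrier in electronic energy above the minimum at the reactant end of the path at B3LYP-D3(BJ)/def2-SVP in the gas phase, and beside it stands a 13.8 kcal/mol barrier in electronic energy above the minimum at the reactant end of the path at ωB97M-V/def2-TZVP//B3LYP-D3(BJ)/def2-SVP in the gas phase.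

Now I place that saddle point against the bond changes. Judged by how far the bond changes have come, the transition state is early.

How many stages, then? Along the path the bonds change in one stage.

Where on the path does the new bond reach the middle of its change? N3-N4 reaches half of its change at 58% of the stretch of the path in which the bonds change.

I go on along the path and look at the same pair of atoms again. At 95% of the stretch of the path in which the bonds change the electronic energy at B3LYP-D3(BJ)/def2-SVP in the gas phase is 11.2 kcal/mol below the minimum at the reactant end of the path, with N3-N4 at 1.46 Å (bond order 1.10). At 95% of that stretch the path is not yet at its end: the energy there lies 7.0 kcal/mol above the minimum at the product end of the path. The step as a whole carries a -18.2 kcal/mol reaction energy in electronic energy between the minima at the two ends of the path at B3LYP-D3(BJ)/def2-SVP in the gas phase.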